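Notes to self on one step, drawn as `[N-:9]=[N+:8]=[O:7].COc1cccc([C:6]#[C:1]C)c1>>COc1cccc(-[c:6]2[n:9][n:8][o:7][c:1]2C)c1`.

On seeing these structures the forecaster thought that nitrous oxide would be a poor partner. It reasoned that its frontier orbitals would be low and that the molecule would be very stable.

As drawn, from left to right, this step is a 1,3-dipolar cycloaddition of nitrous oxide to an alkyne. Partner A is `[N-:9]=[N+:8]=[O:7]`, which bears O7, N8 and N9, and partner B is `C[C:1]#[C:6]c1cccc(OC)c1`, which bears C1 and C6.

Reading the drawing before anything else: O7 and N9 are the two ends of a chain of three atoms, with N8 in the middle. C1 and C6 are the two ends of the triple bond. C6 carries the methoxyphenyl group and C1 carries the methyl group. Each end of the alkyne already bears a substituent, so neither carbon bears a hydrogen. The new bonds are O7-C1 and N9-C6. The product holds a ring of five atoms.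

Back to the forecaster's line of thought. The forecaster reasoned that a large distortion would be needed before bonding paid off. It reasoned that an internal alkyne would push the barrier up somewhat, because both ends would have to bend back. The forecaster judged that the aryl group would make C6 the more polarizable end. The forecaster assumed, probably mistakenly, that N9 would be the nucleophilic end of the dipole; in nitrous oxide that end is usually taken to be the oxygen. The forecaster concluded that N9-C6 would be shorter than O7-C1 at the saddle point. The forecaster judged that the saddle point would sit in the middle of the path, because the dipole would have to bend a good deal in a strongly exothermic step.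

Now the calculation, beginning with the shape of the path. The path runs in one stage.

Geometry next, taking one forming bond at a time. The optimised saddle point has an N9-C6 distance of 2.07 Å at the transition state, on the way to an N9-C6 distance of 1.38 Å at the product end of the path. The blind forecast of 2.15 Å for N9-C6 at the transition state proved 0.08 Å too long, which counts as a hit. On the oxygen side the structure shows an O7-C1 distance of 2.17 Å, on the way to an O7-C1 distance of 1.34 Å at the product end of the path. The blind forecast of 2.35 Å for O7-C1 at the transition state proved 0.18 Å too long.

On to the energies, and their convention goes down here so I do not lose it. The level is ωB97M-V/def2-TZVP//B3LYP-D3(BJ)/def2-SVP in the gas phase, the energies are given in electronic energy and a barrier is counted from the separated molecules, unless something else is named. Starting with the separate partners, the gap from the HOMO of partner B to the LUMO of partner A at B3LYP-D3(BJ)/def2-SVP, 5.4 eV, is smaller than the gap from the HOMO of partner A to the LUMO of partner B at B3LYP-D3(BJ)/def2-SVP, 8.6 eV. Bending each partner into shape has its price: the electronic distortion energy of partner B at B3LYP-D3(BJ)/def2-SVP in the gas phase, 12.7 kcal/mol, is smaller than that of partner A, 28.9 kcal/mol. For the balance of the barrier, the 28.9 kcal/mol of electronic energy to distort partner A, the 12.7 kcal/mol of electronic energy to distort partner B and the electronic interaction energy of -17.2 kcal/mol between them add up to the barrier of 24.4 kcal/mol in electronic energy above the separated molecules at B3LYP-D3(BJ)/def2-SVP in the gas phase. The figure to keep for this step is a 29.9 kcal/mol barrier at ωB97M-V/def2-TZVP//B3LYP-D3(BJ)/def2-SVP in the gas phase, in electronic energy, above the separated molecules. The blind forecast of 33.0 kcal/mol for the barrier in electronic energy above the separated molecules at ωB97M-V/def2-TZVP//B3LYP-D3(BJ)/def2-SVP in the gas phase proved 3.1 kcal/mol too high. Across the whole step, the calculation has a reaction energy of -46.1 kcal/mol at ωB97M-V/def2-TZVP//B3LYP-D3(BJ)/def2-SVP in the gas phase, in electronic energy, between the separate, relaxed molecules of the two sides.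

Last question: how far have the bonds come at the saddle point? Bond orders are Wiberg bond orders in the IAO basis and charges are IAO charges, at B3LYP-D3(BJ)/def2-SVP. For the two forming bonds, the bond order of O7-C1 at the transition state, 0.26, is smaller than that of N9-C6, 0.35. The bonds already present in the partners carry a bond order of 1.43 for O7-N8 at the transition state, a bond order of 2.13 for N8-N9 and a bond order of 2.36 for C1-C6. Counted as progress, O7-C1 has made 22% of its change in bond order, and N9-C6 has made 29% of its change in bond order. On average the two forming bonds stand at 25% of their change in bond order. The blind forecast that the transition state would be central does not hold: the saddle point is early.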